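The forecaster could see the two structures, the bonds that change, the level and the medium, and it could see nothing of the calculation: no energy, no distance, no charge. A synthetic chemist starts from the same place, with the drawing. The reaction as drawn is `C=[C:2]=[CH:4]C.C#[C:3][C:9](C)=O>>C#[C:3][C@H:4](C)[C:2](=C)[C:9](C)=O`. Partner A is `C#[C:3][C:9](C)=O`, which bears C3 and C9, and partner B is `C=[C:2]=[CH:4]C`, which bears C2 and C4.

Take the drawing apart. In partner A the ketone carbon C9 sits directly on the alkyne carbon C3, and the other end of the triple bond carries a hydrogen. In partner B, C2 is the central carbon of the allene, one of its ends is a plain methylene, and the other end, C4, carries a methyl group and a hydrogen. In the product the ketone group has moved onto C2, and C3 with its triple bond intact now sits on C4. The methylene stays double-bonded to C2. Reading the labels, C9-C2 forms, C3-C4 forms and C9-C3 breaks, and C4-C2 drops to a single bond. The atoms C2, C3, C4 and C9 make up the ring of four atoms at the transition state.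

From these structures one would expect a hard step. The forecaster reasoned that cleaving a strong carbon-carbon bond between a carbonyl carbon and an alkyne carbon with no catalyst should be costly. It thought that passing through a four-membered array would add to that cost. It reasoned that neither partner would bring much pre-organization to help. The forecaster concluded that the barrier should be set by that cost, offset by the new bonds forming in the same motion. On the distances, the forecaster reasoned that the ketone would draw density through the triple bond and make the alkyne electrophilic at C3 (a mistake, since the electrophilic end of this alkyne is the terminal carbon), and that C4 would be the electron-rich carbon most willing to attack. The forecaster expected C3-C4 to be the advanced contact at the transition state and C9-C2 to be the longer one. The forecaster pictured a central transition state, roughly midway between the complex and the product.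

Now the calculation, and the height of the climb comes first. What follows is electronic energy at ωB97M-V/def2-TZVP on geometries from B3LYP-D3(BJ)/def2-SVP in the gas phase wherever nothing else is named, with each barrier counted from the complex of the two partners. With the saddle point and the minima on both sides kept as optimised at B3LYP-D3(BJ)/def2-SVP, the barrier in electronic energy above the complex of the two partners in the gas phase comes to 55.2 kcal/mol at B3LYP-D3(BJ)/def2-SVP, 60.2 kcal/mol at M06-2X/def2-TZVP and 58.8 kcal/mol at ωB97M-V/def2-TZVP. The blind forecast of 40.0 kcal/mol for the barrier in electronic energy above the complex of the two partners at ωB97M-V/def2-TZVP//B3LYP-D3(BJ)/def2-SVP in the gas phase lies 18.8 kcal/mol under the calculated value. The path ends at the product, with a reaction energy in electronic energy between the minima at the two ends of the path at ωB97M-V/def2-TZVP//B3LYP-D3(BJ)/def2-SVP in the gas phase that comes to -34.5 kcal/mol.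

The contacts at the saddle point come next. At the central allene carbon, the optimised structure has C9-C2 measuring 1.60 Å at the transition state. The forecast of 2.30 Å for C9-C2 is 0.70 Å longer than the calculated value. The product then has C9-C2 measuring 1.50 Å at the product end of the path. At the methyl-bearing end of the allene, the saddle point has C3-C4 measuring 2.14 Å at the transition state. The forecast of 2.05 Å for C3-C4 is 0.09 Å shorter than the calculated value and counts as a hit. The product then has C3-C4 measuring 1.47 Å at the product end of the path. The bond that has to go starts with C9-C3 measuring 1.46 Å at the reactant end of the path and stands at the saddle point with C9-C3 measuring 1.64 Å at the transition state.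

Distances give the positions of the atoms, and the bonding itself comes next. Bond orders are Wiberg bond orders in the IAO basis and charges are IAO charges, at B3LYP-D3(BJ)/def2-SVP. The forming and breaking bonds show a C9-C2 bond order of 0.80 at the transition state, a C3-C4 bond order of 0.29 and a C9-C3 bond order of 0.76. Inside the allene there is a C4-C2 bond order of 1.12.

Then the electrons. On the orbitals of the separate molecules, the gap from the HOMO of partner B to the LUMO of partner A at B3LYP-D3(BJ)/def2-SVP, 5.1 eV, is smaller than the gap from the HOMO of partner A to the LUMO of partner B at B3LYP-D3(BJ)/def2-SVP, 7.7 eV. Between the partners, partner B has given up 0.29 e of charge at the transition state. At the methyl-bearing allene carbon the charges are -0.17 e on C4 at the reactant end of the path and 0.06 e on C4 at the transition state.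

How far has each bond come at the top of the climb? C9-C2 stands at 79% of its change in bond order, while C3-C4 stands at 28% of its change in bond order, and C9-C3 stands at 26% of its change in bond order. C9-C2 is further along than C3-C4 at the transition state, and along the path C9-C3 lags behind C9-C2. The forecast that C3-C4 would be the advanced contact and C9-C2 the longer one does not hold. On average the three forming and breaking bonds stand at 44% of their change in bond order at the transition state. The blind forecast that the transition state would be central holds: this is a central transition state.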